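`C[Si](C)(C)[C@H:1]1[C:2](=O)[CH:5]=[C:7]1C1CC1`

A: The bonds to make and break, by their labels, are C2-C1, C2-C5, C7-C1 and C5-C7, in this reaction: `C[Si](C)(C)[C@H:1]1[C:2](=O)[CH:5]=[C:7]1C1CC1>>C[Si](C)(C)/[CH:1]=[C:7](/C1CC1)[CH:5]=[C:2]=O`.

B: Start with the reactant. What does it hold?

A: A four-membered ring of C1, C2, C5 and C7. C2 is the carbonyl carbon, C5 carries one hydrogen and a double bond to C7, C7 carries the cyclopropyl group, and C1 carries one hydrogen and the trimethylsilyl group. C1 is the one stereocentre as drawn.

B: Which bond on that list breaks?

A: C2-C1, the single bond between the carbonyl carbon and the carbon that bears silicon. It is the one bond on our list that breaks, and no new pair of atoms is joined. The four-membered ring opens, and a chain runs from C1 through C7 and C5 to C2.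

B: And the other three?

A: C2-C5 rises to a double bond, so C2 ends up doubly bonded to both C5 and its oxygen, a ketene. C7-C1 rises to a double bond. C5-C7 drops to a single bond, and it stands between the two double bonds of the product.

B: What becomes of the stereocentre?

A: C1 is an alkene carbon in the product, bonded to hydrogen, silicon and C7, so the stereocentre is gone.

B: How is the C7-C1 double bond drawn?

A: With the trimethylsilyl group on C1 cis to C5 on C7, and trans to the cyclopropyl group.

B: How high is the barrier to this opening?

A: Energies are electronic, at B3LYP-D3(BJ)/def2-SVP; the barrier is counted from the minimum at the reactant end of the path; each number in a solvent rests on single points at the gas-phase geometries and is set against the gas phase; 0.5 kcal/mol or less counts as about the same.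

A: The calculation gives this ring opening a barrier of 21.4 kcal/mol in the gas phase.

B: The oxygen stays bonded to C2 on both sides of the arrow.

A: For acetonitrile, the conductor-like model raises the barrier by 2.0 kcal/mol; SMD raises it by 1.8 kcal/mol.

A: For toluene, the conductor-like model raises the barrier by 1.1 kcal/mol; SMD raises it by 1.1 kcal/mol.

A: In the conductor-like model the barrier comes out 0.9 kcal/mol higher in acetonitrile than in toluene.

B: The cyclopropyl group stays on C7 on both sides of the arrow.

A: By charge is meant the IAO charge.

A: The labelled atoms are the ring carbons of the reactant as drawn, C1, C2, C5 and C7, and at them C2-C1 breaks, C2-C5 and C7-C1 rise to double bonds and C5-C7 drops to a single bond.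

B: At the transition state the labelled atoms bear 0.19 e more charge, signs aside, than at the reactant end of the path.

A: Take 100 steps computed alike whose labelled atoms bear over 0.10 e more charge, signs aside, at the transition state: acetonitrile in the conductor-like model lowers the barrier in 64 of them, leaves it about the same in 20 and raises it in 16; this step is among the 16 with the higher barrier; in SMD acetonitrile raises this step's barrier.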